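`c1ccc(/[CH:6]=[CH:7]/[CH2:1][B:8]2OCCO2)nc1`

The boron atom belongs to a five-membered ring made of two oxygens and two carbons. This boron, B8, is bonded to the methylene carbon C1. C1 is joined to C7, C7 is double-bonded to C6, and C6 bears a pyridine ring through the ring carbon next to the nitrogen. The step as drawn is `c1ccc(/[CH:6]=[CH:7]/[CH2:1][B:8]2OCCO2)nc1>>c1ccc([C@@H:6]([CH:7]=[CH2:1])[B:8]2OCCO2)nc1`. As drawn, from left to right, this step is a 1,3-borotropic shift of an allylboron compound. B8-C1 breaks and B8-C6 forms, while C1-C7 rises to a double bond and C7-C6 drops to a single bond.

The forecaster reasoned that the oxygen lone pairs would feed the empty boron orbital. That should make boron a poor acceptor. A bridged transition structure binding C1 and C6 at once would then gain only weak stabilization. The pyridine ring should help slightly by delocalizing partial charge on the allyl fragment, but it should fall short of offsetting the oxygens. The forecaster concluded that the oxygens would set the height of the barrier. For the two ends of the step, the reactant should profit from conjugation between its double bond and the pyridine ring. The product would lose that conjugation with its isolated vinyl group. The forecaster judged that this loss would outweigh a weak gain at the carbon-boron bond next to the ring. It expected the step to run uphill.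

Unless something else is named, an energy here is an electronic energy at ωB97M-V/def2-TZVP on geometries from B3LYP-D3(BJ)/def2-SVP in the gas phase, and a barrier is counted from the reactant at its lowest located minimum. For the saddle point of this shift, the calculation gives a barrier of 39.2 kcal/mol in electronic energy above the reactant at its lowest located minimum at ωB97M-V/def2-TZVP//B3LYP-D3(BJ)/def2-SVP in the gas phase. As to the height of that saddle point, the blind forecast of 36.0 kcal/mol for the barrier in electronic energy above the reactant at its lowest located minimum at ωB97M-V/def2-TZVP//B3LYP-D3(BJ)/def2-SVP in the gas phase came out 3.2 kcal/mol too low.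

Zero-point energy enters next, giving a barrier of 38.0 kcal/mol in electronic energy with zero-point energy above the reactant at its lowest located minimum at ωB97M-V/def2-TZVP//B3LYP-D3(BJ)/def2-SVP in the gas phase. The enthalpy of activation is the heat content of the saddle point minus that of the reactant, with zero-point and thermal energy included at constant pressure. On that scale the step shows a barrier of 37.4 kcal/mol in enthalpy above the reactant at its lowest located minimum at ωB97M-V/def2-TZVP//B3LYP-D3(BJ)/def2-SVP in the gas phase. The harmonic treatment yields a barrier of 41.0 kcal/mol in free energy (harmonic, 1 atm) above the reactant at its lowest located minimum at ωB97M-V/def2-TZVP//B3LYP-D3(BJ)/def2-SVP in the gas phase. A change of standard state gives a barrier of 41.0 kcal/mol in free energy (harmonic, 1 M) above the reactant at its lowest located minimum at ωB97M-V/def2-TZVP//B3LYP-D3(BJ)/def2-SVP in the gas phase. Treating the low modes after Grimme leads to a barrier of 39.5 kcal/mol in free energy (low modes after Grimme, 1 atm) above the reactant at its lowest located minimum at ωB97M-V/def2-TZVP//B3LYP-D3(BJ)/def2-SVP in the gas phase. With the standard state changed as well, the step has a barrier of 39.5 kcal/mol in free energy (low modes after Grimme, 1 M) above the reactant at its lowest located minimum at ωB97M-V/def2-TZVP//B3LYP-D3(BJ)/def2-SVP in the gas phase.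

The step leads to the product with a 7.0 kcal/mol reaction energy in electronic energy between the minima at the two ends of the path at B3LYP-D3(BJ)/def2-SVP in the gas phase. The calculation also gives a 5.4 kcal/mol reaction energy in electronic energy between the minima at the two ends of the path at ωB97M-V/def2-TZVP//B3LYP-D3(BJ)/def2-SVP in the gas phase. The two sides show a 5.4 kcal/mol reaction energy in electronic energy between the separate, relaxed molecules of the two sides at ωB97M-V/def2-TZVP//B3LYP-D3(BJ)/def2-SVP in the gas phase. The blind forecast of 5.0 kcal/mol for the reaction energy in electronic energy between the separate, relaxed molecules of the two sides at ωB97M-V/def2-TZVP//B3LYP-D3(BJ)/def2-SVP in the gas phase came out 0.4 kcal/mol too low, which counts as a hit.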